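Student: When somebody quotes a barrier for this cycloaddition, which number do they mean, and how far apart do the numbers lie from one level to another?

Tutor: Start with what the drawing tells you. The azide `N#CC[N:3]=[N+:9]=[N-:1]` is a chain of three nitrogens. N3 carries a methylene group that bears the cyano group, N9 in the middle has the formal positive charge, and the terminal N1 has the negative one. The partner `CO[CH:7]=[CH2:4]` is an alkene. The methoxy group sits on C7, while C4 is a plain methylene end.

Now compare with the product `CO[C@@H:7]1[N:3](CC#N)[N:9]=[N:1][CH2:4]1`. Two bonds form. N3-C7 is a new bond that joins the substituted nitrogen to the carbon with the methoxy group, and N1-C4 is a new bond between the two unsubstituted ends. C7-C4 drops to a single bond, and so does N3-N9. At the saddle point the reacting atoms N3, N9, N1, C4 and C7 form a ring of five atoms.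

The structures give no energy, so a convention is needed, and it is this: barriers are counted from the separated molecules; unless something else is named they are given in electronic energy, in the gas phase, at B3LYP-D3(BJ)/def2-SVP. That is also the level at which the saddle point and the minima on both sides were optimised; the other levels are single points on those geometries.

How high is the climb at the geometry's own level? The calculation finds a barrier in electronic energy above the separated molecules at B3LYP-D3(BJ)/def2-SVP in the gas phase that comes to 10.4 kcal/mol. What is released on closing the ring? The same treatment has a reaction energy in electronic energy between the separate, relaxed molecules of the two sides at B3LYP-D3(BJ)/def2-SVP in the gas phase that comes to -30.2 kcal/mol.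

What does the next level say of the same step? It yields a barrier in electronic energy above the separated molecules at M06-2X/def2-TZVP//B3LYP-D3(BJ)/def2-SVP in the gas phase that comes to 19.8 kcal/mol. As for the shift, going from B3LYP-D3(BJ)/def2-SVP to M06-2X/def2-TZVP//B3LYP-D3(BJ)/def2-SVP, in electronic energy in the gas phase, raises the barrier, counted from the separated molecules, by 9.4 kcal/mol. Beside it stands a reaction energy in electronic energy between the separate, relaxed molecules of the two sides at M06-2X/def2-TZVP//B3LYP-D3(BJ)/def2-SVP in the gas phase that comes to -30.1 kcal/mol.

And the last level? Here the computed values are a barrier in electronic energy above the separated molecules at PBE0-D3(BJ)/def2-TZVP//B3LYP-D3(BJ)/def2-SVP in the gas phase that comes to 14.0 kcal/mol and a reaction energy in electronic energy between the separate, relaxed molecules of the two sides at PBE0-D3(BJ)/def2-TZVP//B3LYP-D3(BJ)/def2-SVP in the gas phase that comes to -32.3 kcal/mol. Against the starting level, going from B3LYP-D3(BJ)/def2-SVP to PBE0-D3(BJ)/def2-TZVP//B3LYP-D3(BJ)/def2-SVP, in electronic energy in the gas phase, raises the barrier, counted from the separated molecules, by 3.5 kcal/mol.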